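Which groups sit at the reacting atoms? In the alkyne `CC(C)(C)OC[C:9]#[CH:4]`, C9 carries a methylene group whose oxygen bears a tert-butyl group, and C4, the terminal carbon, carries one hydrogen. In the sulfenic acid `C[S:7][OH:6]`, S7 carries a methyl group and O6, and O6 carries H6. The reaction as drawn is `CC(C)(C)OC[C:9]#[CH:4].C[S:7][OH:6]>>CC(C)(C)OC[C:9](=[CH2:4])[S@@:7](C)=[O:6]`.

The step drawn here, read from left to right, is a syn addition of a sulfenic acid to an alkyne over five centres, giving the vinyl sulfoxide.

Which bonds change? O6-H6 breaks and C4-H6 forms, so H6 leaves oxygen for the terminal carbon of the alkyne. C9-S7 forms at the inner alkyne carbon. C4-C9, a triple bond in the alkyne, is drawn as a double bond in the product.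

What is new in the product? C4 is now a methylene end, with the former H6 as one of its two hydrogens. C9 now bears S7, and S7 bears O6 through a drawn double bond. S7 is drawn as a stereocentre.

Gas phase, electronic energies, barriers from the separated molecules; the geometries come from B3LYP-D3(BJ)/def2-SVP.

From M06-2X/def2-TZVP to ωB97M-V/def2-TZVP this step's barrier goes from 9.4 kcal/mol to 8.9 kcal/mol: by -0.5 kcal/mol.

The moves of 338 steps computed alike in its class have the median -0.6 kcal/mol; eight of ten are found in the span from -1.1 kcal/mol to -0.3 kcal/mol: this step lies inside that span.

On a next step computed alike the M06-2X/def2-TZVP barrier and the class's median together estimate the barrier that ωB97M-V/def2-TZVP would give, allowance 0.5 kcal/mol: of the steps counted, eight of ten or more bear that out.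

Before anything is added, this step's two barriers stand 0.5 kcal/mol apart; the sum comes to 8.8 kcal/mol with the median, 0.1 kcal/mol away: within the allowance.

The 338 steps counted include this step.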